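Which bonds change when this nitrile sulfide meets propyne, and how far is the barrier of the step corrected?

As drawn, the reaction `Clc1ccc([C:4]#[N+:7][S-:1])cc1.C[C:9]#[CH:6]>>C[c:9]1[s:1][n:7][c:4](-c2ccc(Cl)cc2)[cH:6]1` has a para-chlorophenyl group on C4, a methyl group on C9 and a hydrogen on C6. As drawn, from left to right, this step is a 1,3-dipolar cycloaddition of a nitrile sulfide to an alkyne.

The nitrile sulfide `[S-:1][N+:7]#[C:4]c1ccc(Cl)cc1` is an open chain of three reacting atoms with N7 in the middle. C4 is joined to N7 by a triple bond, and N7 is joined to S1 by a single bond. N7 carries a positive formal charge. S1, the end of the chain, carries a negative formal charge and has no other neighbour. Apart from N7, the only neighbour of C4 is a ring carbon of the chlorophenyl group.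

Propyne `[CH:6]#[C:9]C` brings a triple bond between C9 and C6. C9 is the inner alkyne carbon and carries the methyl group, while C6 is the terminal one and carries the hydrogen.

The two ends of the chain, C4 and S1, pair with the two alkyne carbons. C4 goes to C6, the carbon with the hydrogen, and S1 goes to C9, the carbon with the methyl group. Two bonds form: C4-C6 and S1-C9. In a Kekulé drawing of the product, C4-N7 drops from a triple bond to a double bond. C6-C9 drops from a triple bond to a double bond in the same drawing.

The product `Cc1cc(-c2ccc(Cl)cc2)ns1` is a neutral five-membered ring of one sulfur, one nitrogen and three carbons. In it, the chlorophenyl group stands on the ring carbon next to nitrogen, and the methyl group on the ring carbon next to sulfur.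

B3LYP-D3(BJ)/def2-SVP, gas phase, for energies, geometries and harmonic frequencies alike; in this class two molecules meet at the saddle point, and both barriers count from the separated molecules. Zero-point energy is what a molecule's vibrations keep at absolute zero; a barrier takes in its change from starting point to saddle point. 7.8 kcal/mol in electronic energy, 8.5 kcal/mol with zero-point energy: a correction of +0.7 kcal/mol. In the 337 reactions counted for this class the median correction is +0.5 kcal/mol, four in five from +0.3 kcal/mol to +0.8 kcal/mol. Adding 0.5 kcal/mol to the electronic barrier of each of these reactions gave the one with zero-point energy to within 0.3 kcal/mol in at least four cases in five: the margin to keep. Here: 7.8 kcal/mol plus 0.5 kcal/mol makes 8.3 kcal/mol, against 8.5 kcal/mol computed: 0.2 kcal/mol apart, inside the margin.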